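In the reactant `CC[C:7](/[CH:8]=[N:1]/c1ccccc1F)=[N+:2]=[N-:6]`, an ethyl group sits on C7, the carbon of the diazo group, whose chain runs from C7 through N2, drawn with a formal positive charge, to N6, drawn with a formal negative charge. Next to C7 stands C8, a carbon with one hydrogen, double-bonded to the imine nitrogen N1, and N1 carries a phenyl ring with fluorine ortho to the point of attachment. The product is `CC[c:7]1[cH:8][n:1](-c2ccccc2F)[n:6][n:2]1`. As drawn, from left to right, this step is a ring closure of an alpha-diazoimine to a 1,2,3-triazole. The reactant and the product are isomers, one molecule on each side of the arrow. Atoms N1, C8, C7, N2 and N6 form an open chain in the reactant, with N1 and N6 at its two ends. The new bond on the product side is N1-N6, between those two ends, and the drawing shows one bond forming and none breaking. The product has a five-membered ring of two carbons and three nitrogens. In its drawn form with alternating bonds, C8-C7 rises to a double bond, and N1-C8 and C7-N2 drop to single bonds. The formal charges of N2 and N6 are gone, and the product is drawn neutral. Both reaction energies are differences between the minima at the two ends of the path, product side less reactant side; throughout this class one molecule becomes another; the geometries, the harmonic frequencies and the energies all come from one level, B3LYP-D3(BJ)/def2-SVP in the gas phase; each species counts as an ideal gas at 1 atm, 298.15 K; what is called the entropy term is minus the temperature times the change of entropy: plus where entropy is lost, minus where it is gained. In electronic energy the reaction energy is -19.8 kcal/mol, in free energy -16.4 kcal/mol: this step's correction comes to +3.4 kcal/mol. The correction splits into +1.2 kcal/mol from zero-point energy and thermal enthalpy and +2.2 kcal/mol from the entropy term. Over 676 computed steps of every class in which one molecule becomes another (up to 25 non-hydrogen atoms), the median of the corrections is +0.7 kcal/mol and four in five fall between -1.7 kcal/mol and +3.7 kcal/mol; a step of an unknown class can go by the rule by the count of molecules: its electronic reaction energy alone, with a margin of 3.7 kcal/mol. +3.4 kcal/mol is the median correction of 39 counted steps of this one class; four in five of them lie from +2.9 kcal/mol to +3.9 kcal/mol; the step told here stands inside that range. On a further step of the class the estimate of the reaction energy in free energy is its electronic reaction energy plus 3.4 kcal/mol, with a margin of 0.5 kcal/mol, which is that range's greatest distance from the median and holds at least four in five of the counted corrections; such a margin covers the correction alone and says nothing of how accurate either reaction energy is. Worked on this step, the rule by the count of molecules keeps -19.8 kcal/mol; the calculation has -16.4 kcal/mol; the two lie 3.4 kcal/mol apart, inside the count's margin of 3.7 kcal/mol. With the class's median, -19.8 kcal/mol plus 3.4 kcal/mol, the estimate for this step, -16.4 kcal/mol, meets the computed value to the tenth; on this step the class's rule is the closer of the two.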